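Student: How high is the climb when `COC1(C(C)=O)OC1O` opens up and its methoxy group moves across, and how would somebody guess that from the drawing alone?

Tutor: Start where the forecaster started, with only the structures in view. The forecaster thought of the step as a rearrangement that the molecule would have to pay for alone. It reasoned that no catalyst, proton source or solvent could help.

Here is what the drawing itself says. The labelled reaction is `CC(=O)[C:1]1([O:4]C)[O:6][CH:8]1O>>CC(=O)[C:1](=[O:6])[CH:8](O)[O:4]C`. C1, O6 and C8 make up a three-membered ring. C1 carries the acetyl group and the methoxy oxygen O4, and C8 carries a hydroxyl group. In the product `C[O:4][CH:8](O)[C:1](=[O:6])C(C)=O` the ring is gone. C8-O6 breaks, C1-O4 breaks, and C8-O4 forms. O6 stays on C1 and is drawn there as a carbonyl oxygen. The reacting atoms C1, O4, C8 and O6 make a ring of four atoms at the transition state.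

Now the reasoning toward the guesses. The forecaster reasoned that the hydroxyl group on C8 could support positive character there, so that stretching the ring bond at C8 should be the cheapest way to begin. It thought that the acetyl group would make a cation on C1 unfavourable. The forecaster pictured O6 pushing the methoxy oxygen off C1 while O4 would reach across to C8 with its own lone pair. The forecaster expected a bridge spanning C1 and C8 at the saddle point. In the forecaster's view three bonds would have to be partly made or partly broken at once, so the saddle point should be central. It expected the old bond of O4 to be stretched but uncleaved, and it expected the new bond of O4 to be still long. For a neutral, unassisted migration the forecaster expected a barrier typical of such a process.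

Then the calculation. For the geometry of the saddle point it gives lengths of 2.20 Å for C8-O4 and 2.33 Å for C8-O6 and 1.56 Å for C1-O4 at the transition state. For reference, the calculation gives C1-O4 measuring 1.38 Å at the reactant end of the path and C8-O6 measuring 1.41 Å. The new bond ends up with C8-O4 measuring 1.40 Å at the product end of the path.

To say how far each bond has come we need a convention: by bond order is meant the Wiberg bond order in the IAO basis, by charge the IAO charge, at B3LYP-D3(BJ)/def2-SVP. On that scale the calculation finds that C8-O6 has made 89% of its change in bond order at the transition state, while C1-O4 has made 34% of its change in bond order. For the new bond, C8-O4 has made 16% of its change in bond order. As an overall figure, on average the three forming and breaking bonds stand at 46% of their change in bond order. As for the course of the path, the path runs in one stage, and along the path C8-O6 changes before C8-O4. The charge on the ring oxygen can be followed too: the calculation gives a charge of -0.40 e on O6 at the reactant end of the path and a charge of -0.60 e on O6 at the transition state.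

Now your question about the height. A word on conventions: the level is M06-2X/def2-TZVP//B3LYP-D3(BJ)/def2-SVP in the gas phase and the energies are given in electronic energy, unless something else is named; a barrier is counted from the minimum at the reactant end of the path. The calculation gives a barrier of 35.1 kcal/mol in electronic energy above the minimum at the reactant end of the path at M06-2X/def2-TZVP//B3LYP-D3(BJ)/def2-SVP in the gas phase. For the whole step it gives a reaction energy of -13.6 kcal/mol in electronic energy between the minima at the two ends of the path at M06-2X/def2-TZVP//B3LYP-D3(BJ)/def2-SVP in the gas phase.

That leaves the guesses, one by one. On the height: the blind forecast of 30.0 kcal/mol for the barrier in electronic energy above the minimum at the reactant end of the path at M06-2X/def2-TZVP//B3LYP-D3(BJ)/def2-SVP in the gas phase came out 5.1 kcal/mol too low. On where the saddle point lies: the blind forecast that the transition state would be central holds: the transition state is central. On the new bond of O4: the blind forecast of 2.00 Å for C8-O4 at the transition state came out 0.20 Å too short. On the old bond of O4: the forecast of 1.80 Å for C1-O4 came out 0.24 Å too long.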